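In this case the forecaster saw the structures, the bonds that change, the level and the medium, and it saw no number of the calculation. No energy and no bond length lay before it. The reaction it had to judge is this one: `c1ccc(cc1)-n1c2[c:7]([CH:4]CC=C(C(O)=O)N2)c(n1)C.O=S([CH:9]=[CH2:8])(c1ccccc1)=O>>c1ccc(S(=O)([CH:9][CH2:8][C@H:4]2[c:7]3c(n(-c4ccccc4)nc3C)NC(=CC2)C(O)=O)=O)cc1`. The drawn structures can be read directly. The ring fused to the pyrazole has seven atoms. C4 is bonded to C7 of the pyrazole, and C9 carries the sulfonyl group on both sides of the arrow. C4-C8 forms, and C8-C9 becomes single. The step is an attack of a carbon radical on an alkene bearing an acceptor group.

The forecaster pictured the unpaired electron at C4 as spread into the pyrazole ring, which would make the radical stabilized and nucleophilic. Stabilization should raise the barrier compared with a simple secondary alkyl radical, because part of that delocalization would have to be given up at C4. The forecaster argued that charge flow from the radical into the sulfonyl-bearing alkene would lower the barrier. It also reasoned that attractions between the partners would be partly lost at the transition state, and that this would push the number up slightly. The forecaster judged these effects to net out at a single figure for the barrier. With a stabilized radical and moderate exothermicity, the transition state should lie somewhat later than for a reactive alkyl radical, yet it should remain early in the usual sense. From that the forecaster inferred a figure for the forming C4-C8 bond.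

Two quantities carry the comparison: the barrier and the length of C4-C8 at the saddle. The zero is the complex of the two partners, in gas-phase electronic energy. The energies and coordinates rest on a neural network potential, OrbMol v2. The step as a whole comes with a -15.2 kcal/mol reaction energy, from one end of the path to the other. For the climb to the transition state the computation yields a 9.1 kcal/mol barrier, and the blind guess of 10.5 kcal/mol for the barrier ended up 1.4 kcal/mol too high. The barrier is counted from a single conformer and arrangement of the partners, and a lower one may exist.

Then the geometries. The reactant side shows C8-C9 measuring 1.32 Å at the start of the path and C7-C4 measuring 1.40 Å in the path's first minimum. The saddle point has C8-C9 at 1.36 Å at the saddle and C7-C4 measuring 1.43 Å at the saddle point. The optimised product has C8-C9 at 1.48 Å at the product end of the path, C7-C4 measuring 1.50 Å at the path's end and C4-C8 measuring 1.54 Å at the product end. For the new bond the saddle point has C4-C8 of length 2.19 Å in the transition structure, and the guess of 2.27 Å for C4-C8 turned out 0.08 Å too long. The potential was trained to match ωB97M-V with def2-TZVPD.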